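Question: how does `N#CC1C[O:7][CH2:3]1` lose dihydrogen from one ring carbon, how high is the barrier, and where along the path do the bonds change?

The reactant is a four-membered ring that holds one oxygen, O7, and three carbons. C3 is a methylene carbon of this ring. It is bonded to O7 on one side and, on the other side, to the ring carbon that bears the cyano group. C3 carries the two hydrogens H3a and H3b. In the labelled reaction `N#CC1C[O:7][CH2:3]1>>[H][H].N#C[C@H]1C[O+:7]=[C-:3]1` both hydrogens leave the same carbon: C3-H3a breaks, C3-H3b breaks, and H3a-H3b forms. The ring stays closed, and in the product `N#C[C@@H]1[C-:3]=[O+:7]C1` C3 has only two neighbours and is drawn with a negative formal charge next to a positively charged O7, while O7-C3 rises to a double bond. The reacting atoms C3, H3a and H3b form a ring of three atoms at the transition state.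

What would one expect from the structures alone? The forecaster reasoned that two strong bonds from carbon to hydrogen are given up for one bond between the hydrogens and a divalent carbon. It reasoned that the oxygen next to C3 would help this carbon only to a limited extent, and that the cyano group would offer no real help. The barrier was therefore expected to be among the most demanding for a unimolecular step. The forecaster pictured an unsymmetric motion in which one hydrogen would swing toward the other, so that the two bonds to carbon should not break alike, and it guessed that C3-H3a would go before C3-H3b. The forecaster argued that such a costly step should have a transition state close to the product side of the path. It expected a single event with one transition state.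

Now the path itself. Two conventions are needed: energies are given in electronic energy at B3LYP-D3(BJ)/def2-SVP in the gas phase, unless something else is named, and a barrier is counted from the minimum at the reactant end of the path, and bond orders are Wiberg bond orders in the IAO basis.

The place to look on the way up is the triangle of C3, H3a and H3b, and how unequal the two bonds from C3 are there: at 25% of the stretch of the path in which the bonds change the electronic energy at B3LYP-D3(BJ)/def2-SVP in the gas phase is 85.2 kcal/mol above the minimum at the reactant end of the path, with H3a-H3b at 1.12 Å (bond order 0.17), C3-H3a at 1.67 Å (0.67), C3-H3b at 1.15 Å (0.76).

Next comes the top of the path. The calculation gives a barrier of 88.8 kcal/mol in electronic energy above the minimum at the reactant end of the path at B3LYP-D3(BJ)/def2-SVP in the gas phase. On the same geometries the calculation gives a barrier of 92.3 kcal/mol in electronic energy above the minimum at the reactant end of the path at ωB97M-V/def2-TZVP//B3LYP-D3(BJ)/def2-SVP in the gas phase. On the height, the blind forecast of 86.0 kcal/mol for the barrier in electronic energy above the minimum at the reactant end of the path at B3LYP-D3(BJ)/def2-SVP in the gas phase came out 2.8 kcal/mol too low.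

Where on the path does this top lie? In the calculation the transition state lies at 39% of the stretch of the path in which the bonds change. On its position, the blind forecast that the transition state would be late does not hold: judged by how far the bond changes have come, the transition state is central.

Beyond the top the thing to look at is the distance between the two hydrogens and their remaining contact with C3: at 75% of the stretch of the path in which the bonds change the electronic energy at B3LYP-D3(BJ)/def2-SVP in the gas phase is 82.1 kcal/mol above the minimum at the reactant end of the path, with H3a-H3b at 0.81 Å (bond order 0.81), C3-H3a at 2.30 Å (0.14), C3-H3b at 1.70 Å (0.17).

Do the bonds change one by one? For the two bonds from carbon, the calculation finds that C3-H3a reaches half of its change at 40% of the stretch of the path in which the bonds change, and that C3-H3b reaches half of its change at 45% of that stretch. For the new bond, H3a-H3b reaches half of its change at 46% of that stretch. On the sequence, the blind forecast that C3-H3a would change before C3-H3b along the path stays open: the calculation does not settle it.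

On the shape of the path, the forecast that the path would run in one stage holds: the path runs in one stage.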